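Which of all these numbers is "the barrier" of this step?

Let's take it patiently, and look at the drawing before any energy: `[O-]c1ccc(-c2nc(-c3ccc([S@+:2](c4ccccc4)[O-:7])cc3)no2)cc1.[CH3:9][Br:8]>>[O-]c1ccc(-c2nc(-c3ccc([S@+:2](c4ccccc4)[O:7][CH3:9])cc3)no2)cc1.[Br-:8]`

O7 carries a negative formal charge and sits on S2, which carries a positive formal charge. S2 also bears a phenyl ring and a second benzene ring. Opposite S2, that second ring holds a five-membered ring of two carbons, two nitrogens and one oxygen, which in turn bears a third benzene ring with an oxygen of negative formal charge. On the other partner, C9 carries three hydrogens and Br8.

Between the two sides, O7-C9 forms and C9-Br8 breaks, and Br8 appears as a bromide anion.

What happens here is a halide displacement at carbon by an anion.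

So how high is the saddle point between these two sides? Does the answer change with the kind of energy? And from where is the count taken?

For a number we need a setting: numbers mean gas-phase electronic energy, counted from the isolated molecules, unless noted. Both energies and geometries were obtained with a neural network potential named OrbMol v2. In that setting this step has a 28.5 kcal/mol barrier in electronic energy above the isolated molecules. The path was followed from a single starting conformer.

Now change the kind of energy. The free energy here treats low modes after Grimme: each vibration's entropy lies between that of a harmonic oscillator and that of a free rotor, the softer the vibration the closer to the rotor, while zero-point energy and enthalpy stay harmonic. Free energy (low modes after Grimme, 1 atm and 298 K) in place of electronic energy lifts the barrier from the separated molecules by 12.6 kcal/mol. This places the step at a 41.1 kcal/mol barrier in free energy above the separate molecules.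

Then comes the zero of the count, since two partners offer two zeros. Counting from the complex of both partners instead of the separate molecules adds 4.2 kcal/mol to the electronic barrier. Counted that way, the step has a 32.7 kcal/mol barrier in electronic energy above the two partners' complex. The same saddle point also carries a 35.8 kcal/mol barrier in free energy above the complex of the two partners. The potential was built to copy ωB97M-V with def2-TZVPD.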